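The groups at the reacting atoms can be read straight from the drawn equation: `[BH3-:8][NH3+:5].CC[N:7]=[C:9](C)C>>[BH2:8][NH2:5].CC[NH:7][CH:9](C)C`. As drawn, from left to right, this step is a transfer of two hydrogens from an amine borane to an imine. In the amine borane, B8 and N5 are joined by a single line, and only hydrogen sits on either atom: three hydrogens on B8, among them H8, and three on N5, among them H5. No carbon group stands on either atom. As drawn, B8 carries a formal negative charge and N5 a formal positive one. In the imine, N7 and C9 are joined by a double bond. N7 bears an ethyl group and no hydrogen, so the methylene end of that ethyl group stands next to N7. C9 bears two methyl groups and no hydrogen. On the left, then, N7 has two neighbours and C9 has three.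

H5 leaves N5 and goes to N7: H5-N5 breaks and H5-N7 forms. H8 leaves B8 and goes to C9: B8-H8 breaks and H8-C9 forms. Two bonds form and two break, and each of the two hydrogens crosses from one molecule to the other. The hydrogen from nitrogen arrives at nitrogen, and the hydrogen from boron arrives at carbon. With a new hydrogen on each of its ends, C9-N7 drops to a single bond.

On the right stand two neutral molecules. N7 now bears the former H5, the ethyl group and C9, which makes three neighbours. C9 bears the former H8, the two methyl groups and N7, which makes four. The imine has become a secondary amine with an ethyl group and an isopropyl group on its nitrogen. The amine borane has given up one hydrogen from boron and one from nitrogen: two hydrogens remain on B8, two remain on N5, and the formal charges are gone. B8 and N5 stay joined, by a single line on both sides of the drawn equation. The reacting atoms are therefore B8, N5, H5, H8, N7 and C9, and the ethyl and methyl groups take no part in the bonds that change.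

Counted from the complex of the two partners, the energies are electronic, at B3LYP-D3(BJ)/def2-SVP in the gas phase; how far a bond has come is measured by the share made of its change in Wiberg bond order from end to end of the path. This step's barrier is 18.3 kcal/mol and its reaction energy -16.0 kcal/mol. The saddle point in numbers: H5-N7 1.23 Å (bond order 0.50), H8-C9 1.72 Å (bond order 0.21), H5-N5 1.36 Å (bond order 0.40) and B8-H8 1.31 Å (bond order 0.72). On the mean the four forming and breaking bonds have come 37% of their way at the saddle point; the 54 steps of its class computed alike show a median of 38%, eight of ten between 36% and 41%: this step lies at the lower edge of that span, within a point of its end. Of these steps the half with a reaction energy of -19.8 kcal/mol or under has its saddle points at a median of 39%, the other half at 38%: within a point of each other: in this class the two halves do not part; this step is of the less downhill half. Its class beside two others computed alike, in the order of their median reaction energies; each gives that median and the median of how far the bonds have come at the saddle points: a 1,3-dipolar cycloaddition of a nitrile sulfide to a nitrile, 55 steps: -51.7 kcal/mol, 20%; this step's class, 54 steps: -19.8 kcal/mol, 38%; a five-centre loss of nitrous acid from a nitroalkane, 37 steps: +18.9 kcal/mol, 61%. In this step's class the bonds have come within 3 points of the class's median in eight of ten or more of the steps: so much to allow for on a next step of the class.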